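Start with the nitrone `C/[N+:8]([O-:9])=[CH:6]/C1CC1`. Its carbon C6 carries a hydrogen and a cyclopropyl ring, N8 carries a methyl group and a formal positive charge, and O9 carries a formal negative charge and no substituent. The alkyne `COC[C:2]#[C:5]C` has two substituted ends: C2 bears a methoxymethyl group, whose ether oxygen stands one carbon away from C2, and C5 bears a methyl group.

Which atom of the nitrone goes to which end of the alkyne? Two answers exist. On path 2, drawn as `C/[N+:8]([O-:9])=[CH:6]/C1CC1.COC[C:2]#[C:5]C>>COC[C:2]1=[C:5](C)[O:9][N:8](C)[C@@H:6]1C1CC1`, C6-C2 forms and O9-C5 forms. On path 1, drawn as `C/[N+:8]([O-:9])=[CH:6]/C1CC1.COC[C:2]#[C:5]C>>COC[C:2]1=[C:5](C)[C@@H:6](C2CC2)[N:8](C)[O:9]1`, C6-C5 forms and O9-C2 forms. Each product is a ring of five atoms, with N8 and O9 side by side. C6-N8 drops to a single bond on both paths, and the triple bond of the alkyne becomes the double bond of the ring. The paths differ in where the methoxymethyl group ends up: next to C6 on path 2, next to O9 on path 1.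

Which orientation should meet the lower barrier? The forecaster reasoned that the inductive pull of the ether oxygen would be faint. It reasoned that this pull would send O9 to C5 and C6 to C2, on path 2. The forecaster thought that the cyclopropyl ring on C6 would matter more than that pull. It argued that path 2 would press C6 against the methoxymethyl group in the forming carbon-carbon bond. Path 1 would instead pair C6 with the methyl-bearing C5 and send the small O9 to C2. The forecaster expected that path 1 would have the lower barrier and put a size on the gap.

The setting, unless another is named: electronic energy, ωB97M-V/def2-TZVP//B3LYP-D3(BJ)/def2-SVP, the gas phase, with a barrier measured from the separated molecules. On the ranking of the two paths, the blind forecast that path 1 would have the lower barrier does not hold: the barrier in electronic energy above the separated molecules at ωB97M-V/def2-TZVP//B3LYP-D3(BJ)/def2-SVP in the gas phase on path 1, 14.1 kcal/mol, is higher than that on path 2, 11.1 kcal/mol. The blind forecast of 1.2 kcal/mol for the gap by which path 1 would lie below the other, both barriers taken in electronic energy above the separated molecules at ωB97M-V/def2-TZVP//B3LYP-D3(BJ)/def2-SVP in the gas phase, came out 4.2 kcal/mol too large.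

What do the two saddle points look like? The reacting atoms form a ring of five atoms at each transition state. The bond orders are of Wiberg's kind, in the IAO basis, at B3LYP-D3(BJ)/def2-SVP. The optimised structure of path 2 shows 2.21 Å for C6-C2 and 2.10 Å for O9-C5 at the transition state of path 2. C6-C2 stands at 32% of its change in bond order, and O9-C5 stands at 29% of its change in bond order. The optimised structure of path 1 shows 2.19 Å for C6-C5 and 2.12 Å for O9-C2 at the transition state of path 1. C6-C5 stands at 34% of its change in bond order, and O9-C2 stands at 29% of its change in bond order. On the position of these saddle points along the way to the products, the transition state is early in both paths.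

What gap separates the two barriers? The barrier in electronic energy above the separated molecules at ωB97M-V/def2-TZVP//B3LYP-D3(BJ)/def2-SVP in the gas phase of path 1 lies 3.0 kcal/mol above that of path 2. In the calculation, path 2 is favoured over path 1, of the paths computed.

And the products? Path 2 closes to `COCC1=C(C)ON(C)[C@@H]1C1CC1` and path 1 to `COCC1=C(C)[C@@H](C2CC2)N(C)O1`. For these two rings, the reaction energy in electronic energy between the separate, relaxed molecules of the two sides at ωB97M-V/def2-TZVP//B3LYP-D3(BJ)/def2-SVP in the gas phase on path 1, -48.9 kcal/mol, is higher than that on path 2, -51.9 kcal/mol.

One further pair of barriers comes from the method that supplied the geometries. The barrier in electronic energy above the separated molecules at B3LYP-D3(BJ)/def2-SVP in the gas phase on path 2, 6.0 kcal/mol, is lower than that on path 1, 9.4 kcal/mol.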